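Here is what is drawn: `FC(F)[CH2:5][OH:9].Clc1cccc(C[CH:2]=[O:4])c1>>FC(F)[CH:5]=[O:9].Clc1cccc(C[CH2:2][OH:4])c1`. On the left, C5 is a carbon that carries a difluoromethyl group and two more substituents that matter, the hydrogen H5 and the oxygen O9, and O9 in turn carries H9. Also on the left, C2 is an aldehyde carbon double-bonded to O4, with a methylene group next to it that links it to a benzene ring bearing chlorine. Reading across the arrow, H5-C5 and O9-H9 break, while H5-C2 and H9-O4 form. C5-O9 rises to a double bond and C2-O4 drops to a single bond.

The step drawn here, read from left to right, is an uncatalysed transfer of two hydrogens from an alcohol to a carbonyl group.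

The saddle point and the minima on both sides were optimised at B3LYP-D3(BJ)/def2-SVP, and each other level in this account is a single point on those geometries. How high is the barrier, what does the step cost from end to end, and how far do those numbers differ from level to level?

Unless something else is named, barriers are counted from the separated molecules and given in electronic energy, in the gas phase, at B3LYP-D3(BJ)/def2-SVP. For the pair of molecules above, the calculation gives a barrier of 23.1 kcal/mol in electronic energy above the separated molecules at B3LYP-D3(BJ)/def2-SVP in the gas phase. The cost of the whole step comes out as a 6.4 kcal/mol reaction energy in electronic energy between the separate, relaxed molecules of the two sides at B3LYP-D3(BJ)/def2-SVP in the gas phase.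

Now the dispersion term on its own: at B3LYP-D3(BJ)/def2-SVP, in electronic energy, the D3(BJ) dispersion term lowers the barrier, counted from the separated molecules, by 5.3 kcal/mol. With that term left off, the step shows a barrier of 28.4 kcal/mol in electronic energy above the separated molecules at B3LYP/def2-SVP//B3LYP-D3(BJ)/def2-SVP in the gas phase. Its end-to-end figure is a 7.0 kcal/mol reaction energy in electronic energy between the separate, relaxed molecules of the two sides at B3LYP/def2-SVP//B3LYP-D3(BJ)/def2-SVP in the gas phase.

A swap of basis set comes next, and here the step has a barrier of 31.6 kcal/mol in electronic energy above the separated molecules at B3LYP/6-31G(d)//B3LYP-D3(BJ)/def2-SVP in the gas phase. Beside it stands a 7.0 kcal/mol reaction energy in electronic energy between the separate, relaxed molecules of the two sides at B3LYP/6-31G(d)//B3LYP-D3(BJ)/def2-SVP in the gas phase. As for the shift, from B3LYP-D3(BJ)/def2-SVP to B3LYP/6-31G(d)//B3LYP-D3(BJ)/def2-SVP the barrier, counted from the separated molecules, rises by 8.5 kcal/mol; both barriers are in electronic energy in the gas phase.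

What happens under another name altogether? The step then has a barrier of 21.1 kcal/mol in electronic energy above the separated molecules at PBE0-D3(BJ)/def2-SVP//B3LYP-D3(BJ)/def2-SVP in the gas phase, and beside it stands a 6.6 kcal/mol reaction energy in electronic energy between the separate, relaxed molecules of the two sides at PBE0-D3(BJ)/def2-SVP//B3LYP-D3(BJ)/def2-SVP in the gas phase. In shift terms, from B3LYP-D3(BJ)/def2-SVP to PBE0-D3(BJ)/def2-SVP//B3LYP-D3(BJ)/def2-SVP the barrier, counted from the separated molecules, falls by 2.0 kcal/mol; both barriers are in electronic energy in the gas phase.

One name remains, on two basis sets. The first entry is a barrier of 26.7 kcal/mol in electronic energy above the separated molecules at ωB97X-D/def2-SVP//B3LYP-D3(BJ)/def2-SVP in the gas phase, paired with a 6.3 kcal/mol reaction energy in electronic energy between the separate, relaxed molecules of the two sides at ωB97X-D/def2-SVP//B3LYP-D3(BJ)/def2-SVP in the gas phase. For this pair of levels, from B3LYP-D3(BJ)/def2-SVP to ωB97X-D/def2-SVP//B3LYP-D3(BJ)/def2-SVP the barrier, counted from the separated molecules, rises by 3.6 kcal/mol; both barriers are in electronic energy in the gas phase. The second entry is a barrier of 31.2 kcal/mol in electronic energy above the separated molecules at ωB97X-D/6-311+G(d,p)//B3LYP-D3(BJ)/def2-SVP in the gas phase, paired with a 6.7 kcal/mol reaction energy in electronic energy between the separate, relaxed molecules of the two sides at ωB97X-D/6-311+G(d,p)//B3LYP-D3(BJ)/def2-SVP in the gas phase. The last shift on this saddle point: from B3LYP-D3(BJ)/def2-SVP to ωB97X-D/6-311+G(d,p)//B3LYP-D3(BJ)/def2-SVP the barrier, counted from the separated molecules, rises by 8.1 kcal/mol; both barriers are in electronic energy in the gas phase.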